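The question is which bonds the step `C[N:8](C)[C@@:3]1(COc2ccccc2)[N:7]=[N:4]1>>C[N:8](C)[C:3]COc1ccccc1.[N:7]#[N:4]` breaks and makes at its reacting atoms, and what reaction energy the calculation gives for it. The ring carbon C3 of the diazirine `C[N:8](C)[C@@:3]1(COc2ccccc2)[N:7]=[N:4]1` bears two groups outside the ring: a dimethylamino group, bonded through N8, and a phenoxymethyl group, bonded through its methylene carbon, which places the ether oxygen one carbon away from C3. As drawn, from left to right, this step is a loss of dinitrogen from a diazirine to a carbene. On the reactant side stands one molecule, a three-membered ring of C3, N7 and N4 with a double bond between the two nitrogens. On the product side stand two molecules. One is the carbene `C[N:8](C)[C:3]COc1ccccc1`. The other is dinitrogen `[N:7]#[N:4]`, made of N7 and N4 alone. Two bonds break, C3-N7 and C3-N4, both in the same step, and the ring is gone. No bond forms between atoms that are apart on the reactant side. N7-N4, drawn double in the ring, is drawn triple in dinitrogen. C3 carries four bonds as drawn in the diazirine and two in the carbene. Neither side carries a formal charge on any atom. The level is B3LYP-D3(BJ)/def2-SVP in the gas phase, for geometries and harmonic frequencies too; the class is one in which one molecule becomes two; a reaction energy here is the product side's energy less the reactant side's, taken between the separate, relaxed molecules of the two sides; free energies are for ideal gases at 298.15 K, each species at 1 atm. This step's reaction energy is -17.0 kcal/mol in electronic energy and -29.7 kcal/mol in free energy: a correction of -12.7 kcal/mol. By itself the entropy term is -10.9 kcal/mol: each of the two products has translation and rotation of its own, where the one reactant had a single share; zero-point energy and thermal enthalpy make up the other -1.8 kcal/mol of the correction. Whatever the class, over 8,144 computed steps in which one molecule becomes two, the largest with 24 non-hydrogen atoms, the correction has a median of -15.1 kcal/mol, and four in five lie between -17.1 kcal/mol and -13.3 kcal/mol; where no class is known, take 15.1 kcal/mol off the electronic reaction energy and keep a margin of 2.0 kcal/mol. That margin comes from the steps counted, most of which lose a small molecule, and does not hold for every class: many steps that split a molecule take off about 18 kcal/mol. Narrowed to this class (107 counted steps) the median correction is -14.3 kcal/mol and four in five fall between -14.8 kcal/mol and -12.9 kcal/mol; this step lies over that range. To estimate the reaction energy in free energy of a further step of this class, take 14.3 kcal/mol off its electronic reaction energy and allow 1.4 kcal/mol, that range's farthest reach from its median; it is the correction's spread that the margin measures: how accurate the reaction energy is at this level is another matter. Here the rule by the count of molecules yields -32.1 kcal/mol and the calculation -29.7 kcal/mol: a gap of 2.4 kcal/mol, outside that rule's margin of 2.0 kcal/mol. The class's rule on this step: -17.0 kcal/mol less 14.3 kcal/mol gives -31.3 kcal/mol, 1.6 kcal/mol from the computed -29.7 kcal/mol, outside the class's margin of 1.4 kcal/mol; of the two the class's rule lands nearer.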